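Look at what has to be made and broken in `c1n[c:7](C2CC2)[n:5][n:1][cH:8]1.COB(OC)[C:4]#[CH:6]>>COB(OC)[c:4]1[c:7](C2CC2)nc[cH:8][cH:6]1.[N:5]#[N:1]`: C8-C6 and C7-C4 form, C8-N1 and N5-C7 break. As drawn, from left to right, this step is a Diels-Alder reaction of a triazine or pyridazine with an alkyne in which dinitrogen leaves in the same kinetic step. From the saddle point the path followed at this level leads down to the aromatic ring and dinitrogen and passes the bicyclic adduct's geometry without stopping at a minimum.

Start with the triazine, `[cH:8]1cn[c:7](C2CC2)[n:5][n:1]1`. What do you see in its six-membered ring? Three nitrogens and three carbons. N1 and N5 are neighbours, N1 is bonded to C8, and N5 is bonded to C7. The third nitrogen stands between C7 and an unlabelled ring carbon, and that carbon is the other neighbour of C8. C8 bears a hydrogen, and C7 bears a cyclopropyl group.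

Now the alkyne, `[CH:6]#[C:4]B(OC)OC`. What sits on its two carbons? C6 is the terminal carbon and bears a hydrogen, while C4 bears a boron atom that carries two methoxy groups. Which alkyne carbon meets which ring carbon? You pair the hydrogen-bearing C6 with the hydrogen-bearing C8, and the boron-bearing C4 with the cyclopropyl-bearing C7.

And what comes out? You get two molecules. One is dinitrogen, `[N:5]#[N:1]`, made of N1 and N5 joined by a triple bond. The other, `COB(OC)[c:4]1[cH:6][cH:8]cn[c:7]1C1CC1`, is a pyridine whose ring holds the new bonds C8-C6 and C7-C4. Its neighbouring carbons C4 and C7 now bear the boron group and the cyclopropyl group, and C6 and C8 each bear a hydrogen.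

Electronic energies in the gas phase, barriers from the separated molecules; both levels on geometries from B3LYP-D3(BJ)/def2-SVP. At B3LYP/def2-SVP this step's barrier is 27.9 kcal/mol, at B3LYP-D3(BJ)/def2-SVP 15.6 kcal/mol: a move by -12.3 kcal/mol. Of its class 296 steps are computed alike: for them that move has a median of -10.0 kcal/mol, and eight of ten lie between -11.9 kcal/mol and -8.5 kcal/mol: this step lies under the lower end of that span. The class's median added to the barrier at B3LYP/def2-SVP estimates the barrier at B3LYP-D3(BJ)/def2-SVP for a next step computed alike, 1.9 kcal/mol being the allowance: in eight of ten cases or more a counted step stayed within the allowance. Taken as it is, this step's barrier at B3LYP/def2-SVP misses the one at B3LYP-D3(BJ)/def2-SVP by 12.3 kcal/mol; the sum comes to 17.9 kcal/mol with the median, 2.3 kcal/mol away: outside the allowance. The 296 steps counted do not include this step.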